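`Fc1cccc(C(c2cccc(F)c2)[S@@H+:3][SiH2-:7])c1`

Si7-H3 has to be made and S3-H3 has to be broken in `Fc1cccc(C(c2cccc(F)c2)[S@@H+:3][SiH2-:7])c1>>Fc1cccc(C(c2cccc(F)c2)[S:3][SiH3:7])c1`. As drawn, from left to right, this step is a shift of a hydrogen from sulfur to silicon in the Lewis adduct of a silylene with a single thiol molecule, the second half of the insertion into the S-H bond, computed in the gas phase. Begin with the reactant and read it at sulfur. What does S3 carry? It has three bonds, one to Si7, one to H3 and one to a carbon outside the named atoms, and it has a lone pair as well. As drawn, S3 bears a formal positive charge, and the labelled reactant gives it a defined configuration. And its neighbour Si7? This atom carries S3 and two hydrogens of its own, has a lone pair, and bears a formal negative charge. The two formal charges stand on adjacent atoms, and the molecule as a whole is neutral. What hangs on the carbon at S3? That carbon bears one hydrogen and two aryl groups. Each aryl group is a six-membered benzene ring with a fluorine atom in the meta position to that carbon, and the two groups are drawn alike. Now look at the product, and ask what is new in it. The former H3 stands on Si7, which now has four bonds: three to hydrogen and one to S3. S3 has two bonds, one to Si7 and one to the carbon, and neither S3 nor Si7 carries a formal charge. One level throughout, B3LYP-D3(BJ)/def2-SVP, geometries and harmonic frequencies included; 298.15 K, an ideal gas at 1 atm; in this class one molecule passes through the saddle point; each barrier is taken from the reactant at its lowest located minimum. Zero-point energy, thermal enthalpy and entropy all change on the way up; the first two changes, and minus the temperature times the third, make the electronic barrier a free energy of activation. -2.7 kcal/mol: that is the correction of this step, whose barrier is 14.8 kcal/mol in electronic energy and 12.1 kcal/mol in free energy. -0.2 kcal/mol is the entropy term by itself: translation and nearly all rotation of the single molecule carry through to the saddle point unchanged. Among 141 steps of this class the correction runs from -2.8 kcal/mol to -1.7 kcal/mol in four cases of five, with -2.2 kcal/mol as its median; the step told here lies inside that range. A margin of 0.6 kcal/mol around the electronic barrier less 2.2 kcal/mol took in at least four in five of these steps: keep it for a further step. Tried on this step: 14.8 kcal/mol with 2.2 kcal/mol taken off comes to 12.6 kcal/mol; the calculation gives 12.1 kcal/mol: 0.5 kcal/mol off, inside the margin.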